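`CC[C:6](=[CH2:5])[CH2:4][O:2][C:9](C(F)(F)F)=[NH:8]`

The question is what number stands for the barrier of the step below, and how that number moves with the kind of energy and with the starting point of the count. In the reactant, C9 carries the trifluoromethyl group, is bonded to O2 and is drawn double to N8, which bears one hydrogen. O2 sits on the methylene carbon C4. C4 is joined to C6, which bears the ethyl group and is drawn double to the methylene end C5. The step as drawn is `CC[C:6](=[CH2:5])[CH2:4][O:2][C:9](C(F)(F)F)=[NH:8]>>CC[C:6]([CH2:5][NH:8][C:9](C(F)(F)F)=[O:2])=[CH2:4]`. As drawn, from left to right, this step is a [3,3]-sigmatropic rearrangement of an allylic imidate to an amide (the Overman type). The new bond N8-C5 forms and O2-C4 breaks. C9-O2 rises to a double bond and N8-C9 drops to a single bond, while C4-C6 rises to a double bond and C6-C5 drops to a single bond. At the transition state the reacting atoms form a ring of six atoms, in the chair shape.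

How high is the climb to that saddle point? How does the number change from one kind of energy to the next? And where does the count begin?

The level is ωB97M-V/def2-TZVP//B3LYP-D3(BJ)/def2-SVP in the gas phase, the energies are given in electronic energy and a barrier is counted from the reactant at its lowest located minimum, unless something else is named. The calculation gives a barrier of 37.9 kcal/mol at ωB97M-V/def2-TZVP//B3LYP-D3(BJ)/def2-SVP in the gas phase, in electronic energy, above the reactant at its lowest located minimum. Zero-point energy comes next, with a barrier of 36.7 kcal/mol at ωB97M-V/def2-TZVP//B3LYP-D3(BJ)/def2-SVP in the gas phase, in electronic energy with zero-point energy, above the reactant at its lowest located minimum. Enthalpy brings a barrier of 36.2 kcal/mol at ωB97M-V/def2-TZVP//B3LYP-D3(BJ)/def2-SVP in the gas phase, in enthalpy, above the reactant at its lowest located minimum. The step then carries a barrier of 38.5 kcal/mol at ωB97M-V/def2-TZVP//B3LYP-D3(BJ)/def2-SVP in the gas phase, in free energy (harmonic, 1 atm), above the reactant at its lowest located minimum. Treating the low modes after Grimme yields a barrier of 37.7 kcal/mol at ωB97M-V/def2-TZVP//B3LYP-D3(BJ)/def2-SVP in the gas phase, in free energy (low modes after Grimme, 1 atm), above the reactant at its lowest located minimum.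

The standard state of a free energy is the reference pressure or concentration at which each species is taken to stand. The harmonic treatment on the molar standard state gives a barrier of 38.5 kcal/mol at ωB97M-V/def2-TZVP//B3LYP-D3(BJ)/def2-SVP in the gas phase, in free energy (harmonic, 1 M), above the reactant at its lowest located minimum. The treatment after Grimme on that standard state gives a barrier of 37.7 kcal/mol at ωB97M-V/def2-TZVP//B3LYP-D3(BJ)/def2-SVP in the gas phase, in free energy (low modes after Grimme, 1 M), above the reactant at its lowest located minimum.

From where is the barrier counted? Each count so far began at the reactant at its lowest located minimum. The minimum at the reactant end of the path is a starting point of its own, and from it the calculation finds a barrier of 29.3 kcal/mol at ωB97M-V/def2-TZVP//B3LYP-D3(BJ)/def2-SVP in the gas phase, in electronic energy, above the minimum at the reactant end of the path.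

Where does the step lead? The step shows a reaction energy of -24.5 kcal/mol at ωB97M-V/def2-TZVP//B3LYP-D3(BJ)/def2-SVP in the gas phase, in electronic energy, between the minima at the two ends of the path. It also shows a reaction energy of -26.1 kcal/mol at B3LYP-D3(BJ)/def2-SVP in the gas phase, in electronic energy, between the minima at the two ends of the path.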